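Which bonds have to be made and broken in `F[C:8]1(CC2CCCC2)[N:6]=[N:4]1>>F[C:8]CC1CCCC1.[N:6]#[N:4]`? Two bonds break, C8-N6 and C8-N4, and the drawing joins no pair of atoms that stood apart in the reactant.

The step drawn here, read from left to right, is a loss of dinitrogen from a diazirine to a carbene.

What is the reactant? It is one molecule with a three-membered ring of C8, N6 and N4. N6 and N4 are joined to each other by a double bond, each has one further bond, to C8, and neither carries a substituent.

What sits on the ring carbon? Besides its two ring nitrogens, C8 bears a fluorine atom and a methylene group. That methylene group is attached to a cyclopentyl group, a saturated ring of five carbons.

What is new on the right-hand side? Two molecules are drawn there. N6 and N4 make up dinitrogen, with N6-N4 drawn as a triple bond. C8 now bears two bonds, one to the fluorine atom and one to the methylene carbon. It is the carbene carbon.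

The two barriers told here count from the reactant at its lowest located minimum; in this class one molecule passes through the saddle point; all at B3LYP-D3(BJ)/def2-SVP in the gas phase, the geometries and harmonic frequencies too. Vibrations keep half a quantum each even at absolute zero: the zero-point energy; its change on the way to the saddle point goes into the barrier. This step's correction, -2.4 kcal/mol, is the barrier with zero-point energy, 33.6 kcal/mol, less the electronic barrier, 36.0 kcal/mol. Among 106 steps of this class the correction runs from -2.4 kcal/mol to -1.7 kcal/mol in four cases of five, with -2.2 kcal/mol as its median; the step told here lies at the lower end of that range. For a further step of the class: its electronic barrier less 2.2 kcal/mol, margin 0.5 kcal/mol: enough in at least four of five counted steps. Tried on this step: 36.0 kcal/mol with 2.2 kcal/mol taken off comes to 33.8 kcal/mol; the calculation gives 33.6 kcal/mol: 0.2 kcal/mol off, inside the margin.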